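`C[C:5](C)=[CH:7][C:9](N)=[C:2](N)N`

Groups come before anything else. C5 carries two methyl groups, C7 carries one hydrogen, C9 carries one amino group and C2 carries two amino groups. The reaction as drawn is `C[C:5](C)=[CH:7][C:9](N)=[C:2](N)N>>C[C:5]1(C)[CH:7]=[C:9](N)[C:2]1(N)N`. I read the change off the two sides. C2 and C5 are the two ends of the four-carbon chain, and the new bond C2-C5 forms between them. C9-C7 rises to a double bond. C2-C9 drops to a single bond, and C5-C7 drops to a single bond. The product holds a ring of four carbons. At the saddle point, the reacting atoms form a ring of four atoms.

The saddle point and the minima on both sides were optimised at B3LYP-D3(BJ)/def2-SVP. Every other level I use here is a single point on those geometries. That leaves me two questions. How high is the barrier to this ring closure? How far does the number differ from level to level?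

I settle the convention now. The level is B3LYP-D3(BJ)/def2-SVP in the gas phase and the energies are given in electronic energy, unless something else is named; a barrier is counted from the minimum at the reactant end of the path. I begin with the level of the geometries. The calculation gives a barrier of 42.7 kcal/mol in electronic energy above the minimum at the reactant end of the path at B3LYP-D3(BJ)/def2-SVP in the gas phase. For the whole step I note a 14.4 kcal/mol reaction energy in electronic energy between the minima at the two ends of the path at B3LYP-D3(BJ)/def2-SVP in the gas phase.

I move on to the next level. Here I get a barrier of 44.2 kcal/mol in electronic energy above the minimum at the reactant end of the path at B3LYP/def2-SVP//B3LYP-D3(BJ)/def2-SVP in the gas phase. The whole step carries a 15.6 kcal/mol reaction energy in electronic energy between the minima at the two ends of the path at B3LYP/def2-SVP//B3LYP-D3(BJ)/def2-SVP in the gas phase. I write down the shift. Going from B3LYP-D3(BJ)/def2-SVP to B3LYP/def2-SVP//B3LYP-D3(BJ)/def2-SVP, in electronic energy in the gas phase, raises the barrier, counted from the minimum at the reactant end of the path, by 1.5 kcal/mol.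

Then I turn to the last level. Now I have a barrier of 44.6 kcal/mol in electronic energy above the minimum at the reactant end of the path at ωB97M-V/def2-TZVP//B3LYP-D3(BJ)/def2-SVP in the gas phase. The step as a whole comes with a 10.4 kcal/mol reaction energy in electronic energy between the minima at the two ends of the path at ωB97M-V/def2-TZVP//B3LYP-D3(BJ)/def2-SVP in the gas phase. One shift remains to write down. Going from B3LYP-D3(BJ)/def2-SVP to ωB97M-V/def2-TZVP//B3LYP-D3(BJ)/def2-SVP, in electronic energy in the gas phase, raises the barrier, counted from the minimum at the reactant end of the path, by 1.9 kcal/mol.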